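Read the groups off the drawing: an imine, an exocyclic methylene and a ketone all sit on one four-membered carbon ring, `[H]/N=[C:1]1/[C:7](=C)[C:2](=O)[CH2:9]1>>N=[C:1]=[CH2:9].C=[C:7]=[C:2]=O`. The bonds that change in this step: two carbon-carbon bonds break and two carbon-carbon single bonds become double bonds; the members of its class, steps that start from one molecule, drawn from two public data sets and recomputed here, share this pattern. The class takes in which changing bonds share an atom and leaves out all else in a structure; in size the members go up to 10 non-hydrogen atoms.

What do you find at each ring atom? C1 carries the imine, whose nitrogen bears one hydrogen. Its neighbour C7 carries the exocyclic methylene. C2 is the ketone carbon, with its oxygen drawn double-bonded. C9 is the ring's methylene group, with two hydrogens, and it is bonded to both C2 and C1. Which ring bonds go? You take the two opposite ones: C9-C2 breaks, and C1-C7 breaks. And the other two? C9-C1 rises to a double bond, and C2-C7 rises to a double bond. What do you have at the end? The one ring has become two open chains. One is the ketenimine `[CH2:9]=[C:1]=N`, in which C1 now bears double bonds to nitrogen and to C9. The other is `C=[C:7]=[C:2]=O`, a chain of three carbons and an oxygen joined by double bonds throughout, with C7 and C2 as its two inner carbons.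

On geometries from B3LYP-D3(BJ)/def2-SVP throughout: electronic energies in the gas phase, with barriers from the minimum at the reactant end of the path. +0.4 kcal/mol: by so much this step's barrier moves from B3LYP/def2-SVP, 66.5 kcal/mol, to B3LYP-D3(BJ)/def2-SVP, 66.9 kcal/mol. For that change the class's median is -0.5 kcal/mol over 67 steps computed alike; eight of ten lie between -1.0 kcal/mol and -0.1 kcal/mol; this step lies over the upper end of that span. The class's median move, -0.5 kcal/mol, is small: what counts on a next step of this class computed alike is the allowance: the barrier at B3LYP/def2-SVP with the median added came within 0.5 kcal/mol of the barrier at B3LYP-D3(BJ)/def2-SVP in eight of ten or more of these steps. Left as it stands, this step's 66.5 kcal/mol at B3LYP/def2-SVP lies 0.4 kcal/mol from its barrier at B3LYP-D3(BJ)/def2-SVP; with the median added the sum reads 66.0 kcal/mol and misses by 0.9 kcal/mol: outside the allowance; on this step the median added makes the miss larger, not smaller. This step is itself among the 67 steps counted.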